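`F[C:4]F.COC[C:5](C(=O)OC)=[CH2:1]`

The question is what each side of this step consists of and which bonds differ between the two sides. As drawn, C5 bears a methoxymethyl group and a methyl ester group, C1 is the methylene end of the double bond to C5, and C4 bears two fluorine atoms and nothing else: `F[C:4]F.COC[C:5](C(=O)OC)=[CH2:1]>>COC[C@@:5]1(C(=O)OC)[C:4](F)(F)[CH2:1]1`. The step drawn here, read from left to right, is an addition of a singlet carbene to an alkene (cyclopropanation). On the left, `F[C:4]F` is difluorocarbene, a neutral carbon with two bonds, and `[CH2:1]=[C:5](COC)C(=O)OC` is an acrylate ester. On the right, `COC[C@:5]1(C(=O)OC)[CH2:1][C:4]1(F)F` is a single molecule holding every atom of both reactants, a difluorocyclopropane with a three-membered ring. C4-C1 is a new bond, and C4-C5 is a new bond, each ending at the former carbene carbon. C1-C5 drops to a single bond. No bond is gone from the left side. C5 now has four different partners: the ester carbon, the methoxymethyl carbon, C1 and C4. It is a stereocentre, and the product is drawn as one configuration. Both levels are run on one set of geometries, from B3LYP-D3(BJ)/def2-SVP; by reaction energy is meant the difference between the separate, relaxed molecules of the two sides; electronic energies in the gas phase are used throughout. This step's reaction energy reads -54.6 kcal/mol at B3LYP-D3(BJ)/def2-SVP and -44.9 kcal/mol at B3LYP-D3(BJ)/def2-TZVP; the shift is +9.7 kcal/mol. Over 153 counted steps of this class, the shift has its median at +9.4 kcal/mol; +8.7 kcal/mol to +10.1 kcal/mol holds eight of ten; among those counted, this step lies inside that span. For a further step in this class, the class's rule gives that step's reaction energy at B3LYP-D3(BJ)/def2-TZVP as the one at B3LYP-D3(BJ)/def2-SVP plus 9.4 kcal/mol; 0.7 kcal/mol is the margin (how far that span reaches from its median); that margin is on the change of level alone. This step by the rule: -54.6 kcal/mol plus 9.4 kcal/mol comes to -45.2 kcal/mol, against -44.9 kcal/mol at B3LYP-D3(BJ)/def2-TZVP; the two values lie 0.3 kcal/mol apart, inside the margin; if the 9.4 kcal/mol is left out, the gap comes to 9.7 kcal/mol.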